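Two bonds have to be made and one broken in `O[CH:2]=[O:7].[H]/N=[C:5](/C)[O:3]C>>[H]/N=[C:5](/C)[O:7][CH:2](O)[O:3]C`: O3-C2 and C5-O7 form, and C5-O3 breaks. C2-O7 starts as the carbon-oxygen double bond of the acid on the left and drops to a single bond. In plain terms, the methoxy oxygen O3 leaves C5 for C2, and the carbonyl oxygen O7 of the acid takes its place on C5. C5 keeps its methyl group and its double bond to nitrogen, while C2 keeps its hydrogen and its hydroxyl group. In the product C2 carries three oxygens and one hydrogen. At the saddle point the reacting atoms C2, O3, C5 and O7 make up a ring of four atoms.

That saddle point and the minima on both sides were optimised at B3LYP-D3(BJ)/def2-SVP. Each other level here is a single point on those geometries: the structures stay as they are, and only the method for the energy is swapped. Anyone who picks up a barrier from a paper wants to know what stands behind the number. What does the dispersion term do to this barrier? What does a change to M06-2X/def2-TZVP do to it, and what does a change to ωB97M-V/def2-TZVP do? And how high is the barrier at each level?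

Energies come next. What follows is electronic energy at B3LYP-D3(BJ)/def2-SVP in the gas phase wherever nothing else is named, with each barrier counted from the separated molecules. Start with the correction added to B3LYP/def2-SVP: at B3LYP-D3(BJ)/def2-SVP, in electronic energy, the D3(BJ) dispersion term lowers the barrier, counted from the separated molecules, by 4.9 kcal/mol. Another functional and another basis set come next. In electronic energy in the gas phase, the change from B3LYP-D3(BJ)/def2-SVP to M06-2X/def2-TZVP//B3LYP-D3(BJ)/def2-SVP raises the barrier, counted from the separated molecules, by 5.5 kcal/mol. One more swap of functional, on the same basis set, completes the round: in electronic energy in the gas phase, the change from B3LYP-D3(BJ)/def2-SVP to ωB97M-V/def2-TZVP//B3LYP-D3(BJ)/def2-SVP raises the barrier, counted from the separated molecules, by 4.0 kcal/mol.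

Now the barriers themselves, level by level in the same order. The calculation gives a 50.9 kcal/mol barrier in electronic energy above the separated molecules at B3LYP-D3(BJ)/def2-SVP in the gas phase. Next to it stands a 55.7 kcal/mol barrier in electronic energy above the separated molecules at B3LYP/def2-SVP//B3LYP-D3(BJ)/def2-SVP in the gas phase. The same saddle point then carries a 56.4 kcal/mol barrier in electronic energy above the separated molecules at M06-2X/def2-TZVP//B3LYP-D3(BJ)/def2-SVP in the gas phase. And the last of the four is a 54.9 kcal/mol barrier in electronic energy above the separated molecules at ωB97M-V/def2-TZVP//B3LYP-D3(BJ)/def2-SVP in the gas phase.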